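Two bonds have to be made in `Br[C:3]#[N+:4][O-:2].CN(Cc1ccccc1)[C:7]#[N:9]>>CN(Cc1ccccc1)[c:7]1[o:2][n:4][c:3](Br)[n:9]1`: C3-N9 and O2-C7. No bond is drawn as breaking. In `Br[C:3]#[N+:4][O-:2]` a chain runs from C3, which carries the bromine, through N4 to O2, with a formal positive charge on N4 and a formal negative charge on O2. In `CN(Cc1ccccc1)[C:7]#[N:9]` C7 carries a nitrogen bearing a methyl and a benzyl group, and C7 is triple-bonded to N9. The new bonds join the ends of these two units, C3 to N9 and O2 to C7, so a five-membered ring closes, and `CN(Cc1ccccc1)[c:7]1[o:2][n:4][c:3](Br)[n:9]1` holds it with the atoms in the sequence C7, O2, N4, C3, N9. C3-N4 and N9-C7 are triple bonds in the reactants, and each drops to a double bond in the product. The bromine remains on C3, and the nitrogen substituent remains on C7. As drawn, from left to right, this step is a 1,3-dipolar cycloaddition of a nitrile oxide to a cyano group.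

The saddle point of this step was located at B3LYP-D3(BJ)/def2-SVP in the gas phase, and there the reacting atoms form a ring of five atoms. The minima on both sides were optimised at that level as well, and every other level named below is a single point on those geometries. Three questions are open. How high is the barrier? What does the whole step release? How far do these numbers differ from one level to the next? Here the level is B3LYP-D3(BJ)/def2-SVP in the gas phase, energies are told in electronic energy and a barrier is measured from the separated molecules, save where something else is named.

For the passage through this ring, the calculation arrives at a barrier that comes to 5.6 kcal/mol in electronic energy above the separated molecules at B3LYP-D3(BJ)/def2-SVP in the gas phase. The whole step comes with a reaction energy of -71.0 kcal/mol in electronic energy between the separate, relaxed molecules of the two sides at B3LYP-D3(BJ)/def2-SVP in the gas phase.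

Next in line is a single point that shares its functional with the geometry's own level and has another basis set. It yields a barrier that comes to 4.2 kcal/mol in electronic energy above the separated molecules at B3LYP-D3(BJ)/6-31G(d)//B3LYP-D3(BJ)/def2-SVP in the gas phase. For the whole step there is a reaction energy of -74.8 kcal/mol in electronic energy between the separate, relaxed molecules of the two sides at B3LYP-D3(BJ)/6-31G(d)//B3LYP-D3(BJ)/def2-SVP in the gas phase. With B3LYP-D3(BJ)/def2-SVP as the reference, B3LYP-D3(BJ)/6-31G(d)//B3LYP-D3(BJ)/def2-SVP gives a barrier, counted from the separated molecules, that is 1.4 kcal/mol lower, in electronic energy in the gas phase.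

The following single point keeps that basis set and changes the functional. The saddle point now carries a barrier that comes to 9.7 kcal/mol in electronic energy above the separated molecules at M06-2X/6-31G(d)//B3LYP-D3(BJ)/def2-SVP in the gas phase. Reactants and product are separated by a reaction energy of -79.7 kcal/mol in electronic energy between the separate, relaxed molecules of the two sides at M06-2X/6-31G(d)//B3LYP-D3(BJ)/def2-SVP in the gas phase. With B3LYP-D3(BJ)/def2-SVP as the reference, M06-2X/6-31G(d)//B3LYP-D3(BJ)/def2-SVP gives a barrier, counted from the separated molecules, that is 4.1 kcal/mol higher, in electronic energy in the gas phase.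

Two single points remain, which share a basis set and differ in functional. One of them assigns the step a barrier that comes to 8.9 kcal/mol in electronic energy above the separated molecules at PBE0-D3(BJ)/def2-TZVP//B3LYP-D3(BJ)/def2-SVP in the gas phase. Its figure for the whole step is a reaction energy of -75.4 kcal/mol in electronic energy between the separate, relaxed molecules of the two sides at PBE0-D3(BJ)/def2-TZVP//B3LYP-D3(BJ)/def2-SVP in the gas phase. With B3LYP-D3(BJ)/def2-SVP as the reference, PBE0-D3(BJ)/def2-TZVP//B3LYP-D3(BJ)/def2-SVP gives a barrier, counted from the separated molecules, that is 3.3 kcal/mol higher, in electronic energy in the gas phase. The other assigns the step a barrier that comes to 13.2 kcal/mol in electronic energy above the separated molecules at ωB97X-D/def2-TZVP//B3LYP-D3(BJ)/def2-SVP in the gas phase. Its figure for the whole step is a reaction energy of -71.7 kcal/mol in electronic energy between the separate, relaxed molecules of the two sides at ωB97X-D/def2-TZVP//B3LYP-D3(BJ)/def2-SVP in the gas phase. With B3LYP-D3(BJ)/def2-SVP as the reference, ωB97X-D/def2-TZVP//B3LYP-D3(BJ)/def2-SVP gives a barrier, counted from the separated molecules, that is 7.6 kcal/mol higher, in electronic energy in the gas phase.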